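`CO[C:5]1=[C:8](OC(F)(F)F)[C@H:2]2CC[C@@H:6]1[C:7]2=[O:9]`

The bonds at stake are C2-C7 and C6-C7, in the reaction `CO[C:5]1=[C:8](OC(F)(F)F)[C@H:2]2CC[C@@H:6]1[C:7]2=[O:9]>>CO[C:5]1=[CH:6]CC[CH:2]=[C:8]1OC(F)(F)F.[C-:7]#[O+:9]`. The step drawn here, read from left to right, is a cheletropic loss of carbon monoxide from a cyclic ketone to a diene. The reactant, `CO[C:5]1=[C:8](OC(F)(F)F)[C@H:2]2CC[C@@H:6]1[C:7]2=[O:9]`, is a bridged bicyclic ketone built on a six-membered carbocycle. Around that ring stand C5, C8, C2, two methylene groups and C6, in that order. The ring's one double bond joins C5 and C8; C5 bears a methoxy group and C8 a trifluoromethoxy group. C2 and C6 each carry one hydrogen and are stereocentres as drawn. The carbonyl carbon C7 forms a one-atom bridge across the ring, bonded to C2 and to C6, and it holds O9 by a double bond. The product side has two molecules. The first, `CO[C:5]1=[CH:6]CC[CH:2]=[C:8]1OC(F)(F)F`, is a cyclohexadiene with C2-C8 and C5-C6 as its two ring double bonds, joined through C8-C5. The methoxy and trifluoromethoxy groups stand on the two inner carbons of that diene, C5 and C8, while the end carbons, C6 and C2, each carry a hydrogen and are linked through the two methylene groups. Neither end carbon is a stereocentre on this side. The second, `[C-:7]#[O+:9]`, is carbon monoxide, in which C7 has no bond to C2 or C6 and is joined to O9 by a triple bond, with a negative formal charge on C7 and a positive one on O9. C2-C8 rises to a double bond, and C5-C6 rises to a double bond. C8-C5 drops to a single bond. Electronic energies in the gas phase are used throughout; both levels are run on one set of geometries, from B3LYP-D3(BJ)/def2-SVP; by reaction energy is meant the difference between the separate, relaxed molecules of the two sides. At B3LYP/def2-SVP this step's reaction energy is 5.4 kcal/mol; at B3LYP-D3(BJ)/def2-SVP it is 10.0 kcal/mol: the reaction energy shifts by +4.6 kcal/mol. Among the 454 steps counted for this class, the shift has its median at +3.7 kcal/mol; +2.7 kcal/mol to +4.2 kcal/mol holds eight of ten; this step is among those counted and lies over that span. For a further step of this class, the class's rule gives its reaction energy at B3LYP-D3(BJ)/def2-SVP as the one at B3LYP/def2-SVP plus 3.7 kcal/mol, with a margin of 1.0 kcal/mol, as far as that span reaches from the median; what the margin covers is the shift's spread among the counted steps, not the error of either level. Worked on this step, 5.4 kcal/mol plus 3.7 kcal/mol makes 9.1 kcal/mol, where B3LYP-D3(BJ)/def2-SVP gives 10.0 kcal/mol, 0.9 kcal/mol away, inside the margin; since the margin is the span's longer side, a step beyond the end nearer the median can still lie inside it. This step's reaction energy is better taken from ωB97M-V/def2-TZVP, which on the same geometries gives +5.5 kcal/mol.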